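Look at the two drawings with me and hear what the forecaster thought on seeing them. The reactant is `COC(N)CO`. The product is `COCC(N)O`. The forecaster pictured two oxygen substituents on neighbouring carbons swapping places in one motion. It reasoned that both oxygens would bridge the two carbons at the saddle point, each partly bonded to both.

What can you read off the drawings yourself? With labels the step is `C[O:2][CH:5](N)[CH2:7][OH:1]>>C[O:2][CH2:7][CH:5](N)[OH:1]`. In the reactant the methoxy oxygen O2 sits on C5, the carbon that also bears the amino group, and the hydroxyl oxygen O1 sits on the methylene carbon C7. In the product the two oxygens have changed carbons. Four bonds are involved: C5-O1 forms, C7-O2 forms, C5-O2 breaks, and C7-O1 breaks. The reacting atoms C5, C7, O1 and O2 make up a ring of four atoms at the transition state.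

How high should the barrier be? The forecaster argued that four bonds partly made and partly broken at once, with poor overlap at the bridging oxygens, would be costly. It thought the amino group on C5 could soften the positive charge building there, and it expected that help to bring the cost down somewhat. The forecaster judged that the effects of the methyl group on O2 would partly cancel, so it expected a high barrier.

Where should the transition state lie? The forecaster reasoned that reactant and product would be close in energy, since each has one carbon with nitrogen and oxygen and one carbon with a single oxygen. It therefore expected a central transition state, with both partial bonds to C7 stretched. The forecaster thought the forming C7-O2 bond should be a touch longer than the breaking C7-O1 bond, because it assumed the methoxy oxygen to be the weaker nucleophile.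

Now the geometry. The saddle point shows C5-O1 at 2.13 Å and C7-O2 at 1.92 Å and C5-O2 at 2.16 Å and C7-O1 at 1.88 Å at the transition state. To speak of how much bonding is left you need a convention: charges are IAO charges and bond orders are Wiberg bond orders in the IAO basis, at B3LYP-D3(BJ)/def2-SVP on the data set's geometries. On the two bonds at C7: C7-O2 has made 41% of its change in bond order at the transition state, and C7-O1 has made 57% of its change in bond order. On the two bonds at C5: C5-O1 has made 23% of its change in bond order, and C5-O2 has made 82% of its change in bond order. Over the whole ring, the four forming and breaking bonds have made 50% of their change in bond order on average.

And the energies? A word on convention: the level is B3LYP-D3/TZVP in the gas phase and the energies are given in electronic energy, unless something else is named; a barrier is counted from the reactant as the data set optimised it on its own. The saddle point and the energies, at B3LYP-D3/TZVP, come from the RGD1 data set, which assigned the saddle point to this reaction with a trained classifier and reports no path followed from it at a DFT level; ours, on the data set's geometries, are the bond orders and charges, at B3LYP-D3(BJ)/def2-SVP. The calculation gives a barrier in electronic energy at B3LYP-D3/TZVP in the gas phase (above the reactant as the data set optimised it on its own) that comes to 69.0 kcal/mol. Between the two sides it gives a -1.9 kcal/mol reaction energy in electronic energy at B3LYP-D3/TZVP in the gas phase (between the molecules of the two sides, each as the data set optimised it on its own). For the way back it gives a reverse barrier in electronic energy at B3LYP-D3/TZVP in the gas phase (above the product as the data set optimised it on its own) that comes to 70.9 kcal/mol.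

That leaves the verdicts, item by item. On the barrier: the blind forecast of 58.0 kcal/mol for the barrier in electronic energy at B3LYP-D3/TZVP in the gas phase (above the reactant as the data set optimised it on its own) was 11.0 kcal/mol too low. On the position of the transition state: the blind forecast that the transition state would be central holds: the transition state is central. On the forming bond at C7: the blind forecast of 2.05 Å for C7-O2 at the transition state was 0.13 Å too long, which counts as a hit. On the breaking bond at C7: the forecast of 2.00 Å for C7-O1 was 0.12 Å too long, which counts as a hit.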